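`COC(=O)C[C:5]#[N+:3][N-:2][CH:9]=[CH2:1]`

The bonds to be made and broken here run between C5 and C1, C9 and C1, N2 and C9, and C5 and N3, in the reaction `COC(=O)C[C:5]#[N+:3][N-:2][CH:9]=[CH2:1]>>COC(=O)C[C:5]1=[N:3][N:2]=[CH:9][CH2:1]1`. As drawn, from left to right, this step is a 1,5-electrocyclisation of an N-vinyl nitrile imine.

Which bond is new? C5-C1 alone forms. In the reactant, C5 and C1 stand at the two ends of an open chain of C1, C9, N2, N3 and C5; in the product they are joined. Nothing breaks outright: every pair of atoms bonded in the reactant is still bonded in the product. Reactant and product have the same atoms, and the step is a ring closure of one molecule with no partner.

What happens to the bonds already present in the chain? C9-C1, the carbon-carbon double bond of the vinyl group, drops to a single bond. N2-C9 rises to a double bond. C5-N3 is a triple bond in the reactant and a double bond in the product. N2-N3 is drawn as a single bond on both sides.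

What becomes of the formal charges? In the reactant, N3 bears a positive formal charge and N2 a negative one. The product is drawn with no formal charges.

What does the product look like? Its ring has five atoms: C5, N3, N2, C9 and C1, in that order. C5-N3 and N2-C9 are its two double bonds, linked through N2-N3, while C9-C1 and C5-C1 are single.

Which groups sit at the reacting atoms? The vinyl group stands on N2: its inner carbon, C9, bears one hydrogen on both sides of the arrow, and its outer carbon, C1, is a methylene end with two hydrogens and no other group. N2 and N3 bear no substituent. C5 carries the one substituent of the step, a methylene group that links it to the methyl ester group. The carbonyl carbon of the ester is two bonds away from C5, and this side chain is the same in reactant and product. C5 has two neighbours in the reactant and three in the product.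

Where on the path from the open chain to the ring does the saddle point lie? The bond to watch is C5-C1, the one bond that forms.

Counted from the minimum at the reactant end of the path, the energies are electronic, at B3LYP-D3(BJ)/def2-SVP in the gas phase; how far a bond has come is measured by the share made of its change in Wiberg bond order from end to end of the path. This step's barrier is 16.8 kcal/mol and its reaction energy -40.1 kcal/mol. The saddle point in numbers: C5-C1 2.41 Å (bond order 0.32).

At the saddle point the forming bond has come 25% of its way; its class, 104 steps computed alike, has a median of 26%, with eight of ten from 25% to 28%: this step lies at the lower edge of that span, within a point of its end. Halved at the median of their reaction energies, -39.9 kcal/mol, these steps show a median of 26% at the saddle points of the more downhill half and of 27% in the other half: within a point of each other: in this class the two halves do not part; this step is of the more downhill half. Beside two other classes computed alike, from the most downhill on, each with its median reaction energy and the median of how far the bonds have come at its saddle points: this step's own class, 104 steps: -39.9 kcal/mol, 26%; 126 steps of the kind a Chapman rearrangement: -18.7 kcal/mol, 46%; 90 steps of the kind a 1,3-shift of a silyl group from nitrogen to oxygen: +4.7 kcal/mol, 50%. In this step's class the bonds have come within 2 points of the class's median in eight of ten or more of the steps: so much to allow for on a next step of the class. B3LYP-D3(BJ)/def2-SVP puts this step's reaction energy too high: on the same geometries ωB97M-V/def2-TZVP gives -52.4 kcal/mol. At ωB97M-V/def2-TZVP the median reaction energy for this step's class would be about -51 kcal/mol in place of -39.9 kcal/mol.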